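Notes for later, on one atom swap. All the forecaster could see was the drawn reaction, the list of bonds that change, the level and the medium. Not a single number of the calculation was in view.

The reaction as drawn: `C=[N:4][C:3](C)(C)[CH2:9][NH2:2]>>C=[N:4][CH2:9][C:3](C)(C)[NH2:2]`.

Reading the left side: N4 has a double bond to an unlabelled methylene carbon and a single bond to C3. C3 carries two methyl groups and is joined to C9, a methylene carbon that bears the amino nitrogen N2. On the right side the two carbons are still joined to each other, but the nitrogens have traded places: N4 now sits on C9 and N2 sits on C3. So C3-N4 and C9-N2 break, while C3-N2 and C9-N4 form. That makes two bonds broken and two formed, and the reacting atoms form a ring of four atoms at the transition state.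

Now the forecaster's route through this. The forecaster pictured one four-centre event with both nitrogens straddling the carbon-carbon bond at once. It reasoned that no stepwise escape would be open in the gas phase. The forecaster argued that the cost would come from weakening two carbon-nitrogen bonds partway before either new bond delivered much compensation. The forecaster thought the gem-dimethyl group on C3 and the lone pairs on the nitrogens would help only a little. Both nitrogens should be forced into awkward bridging positions with poor overlap. The barrier should therefore be that of a concerted double migration. For the geometry, an almost symmetric bridged arrangement was expected. The forecaster expected C9-N4 to be slightly longer than the stretched C3-N4, since the tertiary C3 should hold its partner a little better than the primary C9 would attract the incoming nitrogen. The forecaster also expected the transition state to sit centrally on the path, because reactant and product should be close in energy and the two halves of the exchange should be coupled.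

Time for the calculation. What follows is electronic energy at M06-2X/def2-TZVP on geometries from B3LYP-D3(BJ)/def2-SVP in the gas phase wherever nothing else is named, with each barrier counted from the minimum at the reactant end of the path.

Start with the two ends of the step, where the calculation gives a reaction energy of -1.9 kcal/mol in electronic energy between the minima at the two ends of the path at M06-2X/def2-TZVP//B3LYP-D3(BJ)/def2-SVP in the gas phase.

Next, the climb between them. With the saddle point and the minima on both sides kept as optimised at B3LYP-D3(BJ)/def2-SVP, the barrier in electronic energy above the minimum at the reactant end of the path in the gas phase comes to 96.3 kcal/mol at B3LYP-D3(BJ)/def2-SVP, 97.3 kcal/mol at ωB97M-V/def2-TZVP and 98.3 kcal/mol at M06-2X/def2-TZVP. The blind forecast of 46.0 kcal/mol for the barrier in electronic energy above the minimum at the reactant end of the path at M06-2X/def2-TZVP//B3LYP-D3(BJ)/def2-SVP in the gas phase lies 52.3 kcal/mol under the calculated value.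

On to geometry, beginning with the bonds that are lost. The optimised reactant has C3-N4 at 1.47 Å at the reactant end of the path and C9-N2 at 1.46 Å. The optimised product has C3-N2 at 1.47 Å at the product end of the path and C9-N4 at 1.44 Å.

Then the transition state itself, beginning with the two bonds to N4. The structure has C3-N4 at 2.57 Å at the transition state. The forecast of 1.95 Å for C3-N4 is 0.62 Å shorter than the calculated value.

Its partner on the same nitrogen comes in with C9-N4 at 2.46 Å. The forecast of 2.05 Å for C9-N4 is 0.41 Å shorter than the calculated value. The guess that C9-N4 would be slightly longer than C3-N4 does not hold: it is the shorter of the two.

The two bonds to N2 stand at C3-N2 at 1.73 Å and C9-N2 at 1.58 Å. With N2 much closer to both carbons than N4 is, the arrangement is less symmetric than the forecaster expected.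

Now the electronic side of the same structure. The charges are IAO charges and the bond orders are of Wiberg's kind, in the IAO basis, at B3LYP-D3(BJ)/def2-SVP. For the two breaking bonds, the bond order of C3-N4 at the transition state, 0.08, is smaller than that of C9-N2, 0.77. For the two forming bonds, the bond order of C9-N4 at the transition state, 0.11, is smaller than that of C3-N2, 0.62.

Progress, bond by bond. C3-N4 has covered 92% of the way to its product bond order at the transition state, and C9-N2 has covered 25% of the way to its product bond order. On the forming side, C3-N2 has covered 62% of the way to its product bond order, and C9-N4 has covered 10% of the way to its product bond order.

As for the sequence, along the path C3-N4 changes before C9-N2, and along the path C9-N4 lags behind C3-N2. The path has a single stage.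

The nitrogens next. The calculation has N4 with a charge of -0.26 e at the reactant end of the path, then N4 with a charge of -0.60 e at the transition state. On the other nitrogen it has N2 with a charge of -0.55 e at the reactant end of the path, then N2 with a charge of -0.41 e at the transition state.

Last, the four bonds as a set. On average the four forming and breaking bonds stand at 47% of their change in bond order, with a synchronicity of 0.58 at the transition state. The blind forecast that the transition state would be central holds: this is a central transition state.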